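Student: What does this step do to its atoms, and how far does its barrier depend on the kind of calculation behind it?

Tutor: Begin with the drawing, `C[C@@H:4]([O:5]O)[C@@H:9](C)[NH2:1]>>C[C@H:4]([NH2:1])[C@H:9](C)[O:5]O`, where C4 carries the hydroperoxy group through O5 and its neighbour C9 carries the amino group through N1. The steps of one class all share one pattern of changing bonds between the same elements; in this step a carbon-nitrogen bond forms, a carbon-oxygen bond forms, a carbon-nitrogen bond breaks and a carbon-oxygen bond breaks; the members are steps that start from one molecule, taken from two public data sets and computed anew. Membership goes by the changing bonds and by which of them share an atom, not by what else the molecule bears; the largest member has 10 non-hydrogen atoms.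

The reactant is an open chain of four carbons, and C4 and C9 are its two inner atoms, bonded directly to each other. Each of them also bears one methyl group and one hydrogen. N1 carries two hydrogens, and O5 is joined to a second oxygen that ends in a hydrogen. In this step C4-O5 breaks and C9-N1 breaks. At the saddle point the reacting atoms C4, N1, C9 and O5 form a ring of four atoms. In the product the two groups have exchanged carbons: C4 now bears the amino group through the new bond C4-N1, and C9 bears the hydroperoxy group through the new bond C9-O5.

Both barriers are electronic energies in the gas phase, counted from the minimum at the reactant end of the path, on geometries from B3LYP-D3(BJ)/def2-SVP. From M06-2X/def2-TZVP to ωB97M-V/def2-TZVP this step's barrier goes from 75.3 kcal/mol to 74.5 kcal/mol: by -0.8 kcal/mol. Eight of ten of the 107 steps of its class computed alike show a move between -3.6 kcal/mol and -0.8 kcal/mol, with a median of -2.1 kcal/mol: this step lies at the upper edge of that span. The barrier at ωB97M-V/def2-TZVP of a next step computed alike is estimated by its barrier at M06-2X/def2-TZVP with the class's median added, give or take 1.5 kcal/mol: eight of ten or more of the counted steps lay inside. Left as it stands, this step's 75.3 kcal/mol at M06-2X/def2-TZVP lies 0.8 kcal/mol from its barrier at ωB97M-V/def2-TZVP; the class's median added gives a sum of 73.2 kcal/mol, 1.3 kcal/mol away: within the allowance; for this one step adding the median widens the miss. The 107 steps counted include this step.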